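`C[C:5](=O)[O:1]/[CH:8]=[C:3](/CC#N)[C:2](C)=[O:4]>>C[C:5](=O)[O:4]/[C:2](C)=[C:3](/CC#N)[CH:8]=[O:1]`

`C[C:5](=O)[O:1]/[CH:8]=[C:3](/c1ccncc1)[C:2](C)=[O:4]>>C[C:5](=O)[O:4]/[C:2](C)=[C:3](/c1ccncc1)[CH:8]=[O:1]`

As drawn, from left to right, either reaction is a 1,5-shift of an acyl group between the two oxygens of an enol ester of a 1,3-dicarbonyl compound.

One group separates the two drawings, the group on C3: a cyanomethyl group in the cyanomethyl member, a 4-pyridyl group in the 4-pyridyl member. The cyanomethyl group is a methylene carbon carrying a cyano group. The 4-pyridyl group is a six-membered ring with one nitrogen, joined to C3 through the ring carbon opposite that nitrogen.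

Each reactant is an acetate ester of an enol. O1 carries the acetyl group through C5, and O1 sits on C8, a carbon with one hydrogen that is double-bonded to C3. C3 also carries C2, a ketone carbon with a methyl group and a double bond to O4.

In both reactions O4-C5 forms and O1-C5 breaks, so the acetyl group ends up on the other oxygen. C8-O1 rises to a double bond and so does C2-C3, while O4-C2 and C3-C8 each drop to a single bond.

C3 is the middle atom of the chain O1, C8, C3, C2, O4. The changed group therefore sits on an atom that neither forms nor breaks a bond as drawn, next to the two carbons that hold the oxygens.

Each product is an acetate ester of an enol on O4: C2 keeps its methyl group and is double-bonded to C3, and C8 is an aldehyde carbon with O1 as its carbonyl oxygen.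

The numbers compared are electronic energies in the gas phase; one set of geometries, from B3LYP-D3(BJ)/def2-SVP, serves both levels; both members' barriers are counted from the reactant at its lowest located minimum; no lower barrier is named where the two lie within 1.0 kcal/mol.

At M06-2X/def2-TZVP one finds a barrier of 22.6 kcal/mol for the cyanomethyl member and of 19.8 kcal/mol for the 4-pyridyl member: the two lie 2.8 kcal/mol apart, and the 4-pyridyl member has the lower barrier.

For the cyanomethyl member the barrier at ωB97M-V/def2-TZVP is 20.0 kcal/mol, for the 4-pyridyl member it is 17.4 kcal/mol; the gap is 2.6 kcal/mol, and the lower barrier is the 4-pyridyl member's.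

The cyanomethyl member's barrier moves by -2.6 kcal/mol from M06-2X/def2-TZVP to ωB97M-V/def2-TZVP, the 4-pyridyl member's by -2.4 kcal/mol; the gap, the 4-pyridyl member's barrier less the cyanomethyl member's, goes from -2.8 kcal/mol to -2.6 kcal/mol: a move of 0.2 kcal/mol.

Across 311 counted pairs of 235 reactions in this class, by size, the median move is 2.3 kcal/mol for a barrier and 0.2 kcal/mol for a gap, and eight gaps of ten move by 0.4 kcal/mol or less; of the 170 pairs whose gap is called at M06-2X/def2-TZVP, the order at ωB97M-V/def2-TZVP is the same in 158, the reverse in none and too close to call in 12; this pair is among those counted.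

Should a further pair of this class come up, the gap at ωB97M-V/def2-TZVP is estimated as the gap at M06-2X/def2-TZVP, plus or minus 0.4 kcal/mol in eight cases of ten; the barriers themselves move at least twice as far: 2.3 kcal/mol in the median against 0.2 kcal/mol; none of these numbers says how accurate either level is.

Worked on this pair: a move of 0.2 kcal/mol, within the allowance of 0.4 kcal/mol; the order of the two holds, with the 4-pyridyl member the lower at M06-2X/def2-TZVP as at ωB97M-V/def2-TZVP.

How often such an estimate holds was counted on some computed cases of the class; for further cases it may hold less often.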